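The structures in `C[c:2]1[cH:5][cH:7]c(=O)o[cH:6]1.c1ccc([C:4]#[CH:1])nc1>>C[C:2]1=[CH:5][C@H:7]2C(=O)O[C@@H:6]1[C:4](c1ccccn1)=[CH:1]2` place a methyl group on C2 of the pyrone `C[c:2]1[cH:5][cH:7]c(=O)o[cH:6]1` and a pyridine ring on C4 of the alkyne `[CH:1]#[C:4]c1ccccn1`. The step drawn here, read from left to right, is a Diels-Alder reaction of a 2-pyrone with an alkyne. In the pyrone, C6 bears one hydrogen and is bonded to the ring oxygen and to C2. C7 also bears one hydrogen and is bonded to the carbonyl carbon and to C5. C5, which bears one hydrogen as well, lies between C2 and C7. The pyridine ring is attached to C4 through the carbon next to its nitrogen, and C1, the other end of the triple bond, bears one hydrogen.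

Two bonds form. C7-C1 joins the pyrone carbon next to the carbonyl group to the alkyne carbon that bears hydrogen. C6-C4 joins the pyrone carbon next to the ring oxygen to the alkyne carbon that bears the pyridine ring. The pyrone as drawn holds the carbon-carbon double bonds C2-C6 and C7-C5, and each drops to a single bond. C5-C2, the single bond between them, rises to a double bond. C1-C4, a triple bond in the alkyne, is a double bond in the product `C[C:2]1=[CH:5][C@@H:7]2[CH:1]=[C:4](c3ccccn3)[C@H:6]1OC2=O`. That product holds a new six-membered carbocycle made up of C1, C4, C6, C2, C5 and C7, and the ester group now spans C6 and C7 as a bridge. C6 now bears C4 beside its hydrogen, the ring oxygen and C2, while C7 bears C1 beside its hydrogen, the carbonyl carbon and C5.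

Electronic energies in the gas phase, barriers from the separated molecules; both levels on geometries from B3LYP-D3(BJ)/def2-SVP. 20.3 kcal/mol at M06-2X/def2-TZVP, 19.6 kcal/mol at ωB97M-V/def2-TZVP: this step's barrier moves by -0.7 kcal/mol between the two. Over 77 steps of the class, computed alike, that change has a median of -0.6 kcal/mol; its middle eight tenths run from -0.9 kcal/mol to +0.1 kcal/mol: this step lies inside that span. A next step of this class computed alike: its barrier at M06-2X/def2-TZVP plus the class's median, give or take 0.7 kcal/mol, is what to expect at ωB97M-V/def2-TZVP: it held in eight of ten or more of these steps. For this step the sum is 19.7 kcal/mol and the barrier at ωB97M-V/def2-TZVP 19.6 kcal/mol: 0.1 kcal/mol apart, within the allowance; taken as it is, the barrier at M06-2X/def2-TZVP misses that at ωB97M-V/def2-TZVP by 0.7 kcal/mol; this step is itself among the 77 steps counted.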